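Start with what the forecaster could see: the two structures, the bonds that change, the level and the medium. It could see no number of the calculation. You get the same view, so here is the reaction as drawn: `CC[N+:5](=[CH2:8])[O-:4].O=C(C(F)(F)F)[C:2]1=[CH:1]CCC1>>CC[N:5]1[CH2:8][C@H:1]2CCC[C@@:2]2(C(=O)C(F)(F)F)[O:4]1`. The step drawn here, read from left to right, is a 1,3-dipolar cycloaddition of a nitrone to an alkene. The ring that holds the reacting double bond sits under the dipole's middle atom, and the group on that ring's reacting carbon points away from that atom. Here partner A is `[CH2:8]=[N+:5]([O-:4])CC`, which bears O4, N5 and C8, and partner B is `O=C([C:2]1=[CH:1]CCC1)C(F)(F)F`, which bears C1 and C2.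

What can you read off the drawing? Two bonds form, C8-C1 and O4-C2. C8-N5 drops to a single bond, and C1-C2 drops to a single bond. The product holds a new ring of five atoms: O4, N5, C8, C1 and C2. C2 carries the trifluoroacetyl group, while C1 carries a hydrogen.

What would you do with that view? The forecaster reasoned that the trifluoroacetyl group would pull electron density from C1. It reasoned that partner A would donate into the empty orbital of partner B, and that this orbital would be concentrated on C1. The forecaster expected C8-C1 to be the more advanced bond, while it pictured O4 approaching C2 from a greater distance. The forecaster judged that the trifluoroacetyl group should lower the barrier, and that the fully substituted C2 should raise it somewhat. The forecaster guessed a value for the barrier above the complex of the two partners, and a length for each forming bond at the transition state. The forecaster expected a strongly exothermic step, so the transition state should be early, with both forming bonds still long.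

Now to the calculation. How high is the climb? The level is ωB97M-V/def2-TZVP//B3LYP-D3(BJ)/def2-SVP in the gas phase, the energies are given in enthalpy and a barrier is counted from the complex of the two partners, unless something else is named. Level after level on the same structures (the saddle point and the minima on both sides, from B3LYP-D3(BJ)/def2-SVP), the barrier in enthalpy above the complex of the two partners in the gas phase reads 11.2 kcal/mol at B3LYP-D3(BJ)/def2-SVP, 11.2 kcal/mol at B3LYP-D3(BJ)/6-31G(d), 15.4 kcal/mol at M06-2X/6-311+G(d,p), 15.1 kcal/mol at ωB97X-D/def2-TZVP and 16.1 kcal/mol at ωB97M-V/def2-TZVP. The blind forecast of 15.5 kcal/mol for the barrier in enthalpy above the complex of the two partners at ωB97M-V/def2-TZVP//B3LYP-D3(BJ)/def2-SVP in the gas phase turned out 0.6 kcal/mol too low, which counts as a hit. And the step from end to end? The calculation arrives at a reaction energy of -20.6 kcal/mol in enthalpy between the minima at the two ends of the path at ωB97M-V/def2-TZVP//B3LYP-D3(BJ)/def2-SVP in the gas phase.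

What does the path look like? The path has a single stage, and its saddle point carries a single imaginary frequency of 457i cm-1. Inside that mode, of the stretching of the two forming bonds in the imaginary mode, C8-C1 makes up 95%.

Where does the new carbon-carbon bond stand? The path ends with C8-C1 at 1.53 Å at the product end of the path, and it passes through C8-C1 at 1.98 Å at the transition state. The forecast of 2.15 Å for C8-C1 turned out 0.17 Å too long. For the carbon-oxygen bond, the same two points give O4-C2 at 1.44 Å at the product end of the path and O4-C2 at 2.47 Å at the transition state. The forecast of 2.40 Å for O4-C2 turned out 0.07 Å too short, which counts as a hit.

How far have the bonds come by then? By bond order is meant the Wiberg bond order in the IAO basis, by charge the IAO charge, at B3LYP-D3(BJ)/def2-SVP. Between the partners, partner A has given up 0.10 e of charge at the transition state, and partner B has taken up 0.10 e of charge at the transition state. The forming bonds stand at a C8-C1 bond order of 0.50 at the transition state and an O4-C2 bond order of 0.20. On the other side of the ledger you find a C8-N5 bond order of 1.30, a C1-C2 bond order of 1.37 and an N5-O4 bond order of 1.30. C8-C1 has made 50% of its change in bond order, and O4-C2 has made 20% of its change in bond order. On average the two forming bonds stand at 35% of their change in bond order. The blind forecast that the transition state would be early holds: this is an early transition state.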